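Question: follow this selenium compound along the path of its step, and say where the transition state lies and how high the barrier is.

The answer starts at the reactant end of the path, where the reaction as drawn is `C[Se@@:8](=[O:2])[CH2:1]/[CH:6]=[CH:5]/c1ccccc1>>C[Se:8][O:2][C@@H:5](c1ccccc1)[CH:6]=[CH2:1]`. On the left, Se8 carries a methyl group, a double bond to O2 and a single bond to C1. C1 is a methylene carbon joined to C6, C6 is double-bonded to C5, and C5 carries a hydrogen and the phenyl ring. A chain of three carbons thus runs from selenium out to the carbon that bears the ring. Se8 is a stereocentre on this side. On the right, O2 stands between Se8 and C5, and Se8 still has its methyl group. C5 now carries a hydrogen, the phenyl ring, O2 and C6, and is the stereocentre on this side. C6 and C1 make a terminal double bond.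

The step drawn here, read from left to right, is a [2,3]-sigmatropic rearrangement of an allylic sulfoxide or selenoxide (the Mislow-Evans type).

Reading the two sides against each other gives the bonds to follow. C5-O2 forms and C1-Se8 breaks. C6-C1 rises to a double bond, C5-C6 drops to a single bond, and Se8-O2 drops to a single bond. At the transition state the reacting atoms form a ring of five atoms: Se8, O2, C5, C6 and C1. Along the path the bonds change in one stage.

Two matters stay open: the place of the transition state and the height of the barrier. By bond order is meant the Wiberg bond order in the IAO basis. Energies are given in electronic energy at B3LYP-D3(BJ)/def2-SVP in the gas phase, unless something else is named, and a barrier is counted from the minimum at the reactant end of the path.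

Where does the transition state lie? The transition state comes at 51% of the stretch of the path in which the bonds change. How far have the bond changes come there? Judged by how far the bond changes have come at the transition state, 43% on average (under 40% early, over 60% late), the transition state is central; the per cent of the stretch says where it lies on the way, which is another measure.

Now look at the distance from O2 to C5 and the distance from C1 to Se8: at 50% of the stretch of the path in which the bonds change the electronic energy at B3LYP-D3(BJ)/def2-SVP in the gas phase is 8.3 kcal/mol above the minimum at the reactant end of the path, with C5-O2 at 2.14 Å (bond order 0.30), C1-Se8 at 2.59 Å (0.35).

How high is the barrier? The calculation gives a barrier of 8.3 kcal/mol in electronic energy above the minimum at the reactant end of the path at B3LYP-D3(BJ)/def2-SVP in the gas phase. Beside it stands a barrier of 16.4 kcal/mol in electronic energy above the minimum at the reactant end of the path at ωB97M-V/def2-TZVP//B3LYP-D3(BJ)/def2-SVP in the gas phase.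

Then look again at O2 on C5 and at Se8 on C1: at 76% of the stretch of the path in which the bonds change the electronic energy at B3LYP-D3(BJ)/def2-SVP in the gas phase is 2.5 kcal/mol above the minimum at the reactant end of the path, with C5-O2 at 1.68 Å (bond order 0.72), C1-Se8 at 2.83 Å (0.12). The point at 76% of that stretch is not the path's end: its energy stands 16.2 kcal/mol above the minimum at the product end of the path. The step comes out with a reaction energy of -13.7 kcal/mol in electronic energy between the minima at the two ends of the path at B3LYP-D3(BJ)/def2-SVP in the gas phase.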